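`CO[C:2](C)=[C:7]=O.FC(F)[CH:8]=[O:4]>>CO[C@@:2]1(C)[C:7](=O)[O:4][C@@H:8]1C(F)F`

`CC[C:2](C)=[C:7]=O.FC(F)[CH:8]=[O:4]>>CC[C@@:2]1(C)[C:7](=O)[O:4][C@@H:8]1C(F)F`

Read from left to right, both reactions drawn here are of one class: each is a [2+2] cycloaddition of a ketene with a carbonyl compound to a beta-lactone.

The one change between the two drawings sits on C2: the methoxy member has a methoxy group there, the ethyl member an ethyl group. Everything else is shared. Each ketene has C2 double-bonded to C7, with C7 double-bonded in turn to its own oxygen, and C2 also bears a methyl group. The methoxy member starts from methoxy(methyl)ketene and the ethyl member from ethyl(methyl)ketene. The partner in both is difluoroacetaldehyde, whose carbonyl carbon C8 carries one hydrogen and a difluoromethyl group and is double-bonded to O4. In both reactions two bonds form: C2-C8 and C7-O4. No bond is lost outright, but C2-C7 drops to a single bond and C8-O4 drops to a single bond. The changed group sits directly on an atom that gains a new bond, and it stays attached there throughout. Each product is a four-membered lactone. Its ring runs C2, C7, O4, C8 and back to C2. C7 keeps its outer oxygen as the lactone carbonyl, C8 keeps its hydrogen and difluoromethyl group, and C2 now holds the methyl group and the methoxy or ethyl group.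

The numbers compared are electronic energies at B3LYP-D3(BJ)/def2-SVP; each structure is the one optimised in the gas phase, with the solvent model added by a single-point calculation; the two barriers have the same kind of zero: the separated molecules; at 1.0 kcal/mol or less a gap counts as too close to call.

In the gas phase the barrier is 8.7 kcal/mol for the methoxy member and 18.3 kcal/mol for the ethyl member; between the two lies a gap of 9.6 kcal/mol, the methoxy member being the lower.

The methoxy member comes to a barrier of 9.2 kcal/mol in a conductor-like polarizable continuum model of toluene, the ethyl member to one of 17.6 kcal/mol: the methoxy member has the lower barrier, by 8.4 kcal/mol.

Set against the gas phase, the conductor-like model of toluene moves the methoxy member's barrier by +0.5 kcal/mol and the ethyl member's by -0.7 kcal/mol; with its sign, as the ethyl member's barrier less the methoxy member's, the gap reads +9.6 kcal/mol and then +8.4 kcal/mol: a move of 1.2 kcal/mol.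

For the 458 pairs counted in this class, which 356 reactions make up, barriers move by 0.5 kcal/mol in the median, gaps by 0.3 kcal/mol, each taken without its sign; in eight of ten pairs the gap moves by 0.7 kcal/mol at most; 335 of the pairs have a gap that is called in the gas phase: in the conductor-like model of toluene the order is kept in 318 of these, turned round in none and too close to call in 17; this pair is one of those counted.

When a further pair of the class is taken up, the gap in the gas phase carries over to the conductor-like model of toluene as it is, within 0.7 kcal/mol in eight cases of ten; a single barrier moves further, though by less than twice as much: 0.5 kcal/mol in the median against 0.3 kcal/mol; none of these numbers says how accurate the continuum model is.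

With 1.2 kcal/mol, the move of this pair's gap lies beyond the allowance of 0.7 kcal/mol; the methoxy member has the lower barrier in the gas phase and in the conductor-like model of toluene alike: the order holds.

How often such an estimate holds was counted on some computed cases of the class; for further cases it may hold less often.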